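What happens to the bonds in `O=[S@@:8](c1ccncc1)[O:6][CH2:4][CH:3]=[CH2:5]>>O=[S@:8](c1ccncc1)([CH2:5][CH:3]=[CH2:4])=[O:6]`?

Let us start with the drawing. S8 carries a doubly bonded oxygen, a pyridine ring and O6. O6 is joined to the methylene carbon C4, C4 is joined to C3, and C3 holds a double bond to the terminal methylene carbon C5. Now compare the two sides. C5-S8 forms and C4-O6 breaks. C3-C4 rises to a double bond, C5-C3 drops to a single bond, and O6-S8 rises to a double bond.

The step drawn here, read from left to right, is a [2,3] rearrangement of an allyl sulfinate to an allyl sulfone.

Two questions are open now. Do the new bond to sulfur and the loss of the old bond to oxygen belong to one stage or to two? And which of them has come further at the top of the climb?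

Take the first question. Along the path the bonds change in one stage.

For the second, begin with the distances. The carbon-oxygen bond starts out with a C4-O6 distance of 1.44 Å at the reactant end of the path, and the new bond to sulfur ends up with a C5-S8 distance of 1.84 Å at the product end of the path. At the saddle point the reacting atoms form a ring of five atoms: S8, O6, C4, C3 and C5. The optimised structure has lengths of 2.53 Å for C5-S8 and 2.04 Å for C4-O6 at the transition state.

Distances alone leave the progress of each bond open, so we turn to bond orders. Charges are IAO charges and bond orders are Wiberg bond orders in the IAO basis, at B3LYP-D3(BJ)/def2-SVP. In this structure the calculation finds C5-S8 with a bond order of 0.22 at the transition state and C4-O6 with a bond order of 0.38. How far has each bond come? C5-S8 has made 30% of its change in bond order, and C4-O6 has made 60% of its change in bond order. Along the path C5-S8 lags behind C4-O6.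

Where does this structure lie between reactant and product? This is a central transition state. The two forming and breaking bonds have made 45% of their change in bond order on average at the transition state.

And what happens to the charges at the sulfur-oxygen link on the way up? S8 moves from a charge of 1.24 e on S8 at the reactant end of the path to a charge of 1.45 e on S8 at the transition state. O6 moves from a charge of -0.57 e on O6 at the reactant end of the path to a charge of -0.74 e on O6 at the transition state.

Only now do we ask how high the climb is. Energies are given in free energy (low modes after Grimme, 1 atm) at ωB97X-D/def2-SVP//B3LYP-D3(BJ)/def2-SVP in the gas phase, unless something else is named, and a barrier is counted from the minimum at the reactant end of the path. For this step the path has a 39.8 kcal/mol barrier above the minimum at the reactant end of the path, in free energy (low modes after Grimme, 1 atm) at ωB97X-D/def2-SVP//B3LYP-D3(BJ)/def2-SVP in the gas phase.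

Where does the step end? It closes with a reaction energy of 1.1 kcal/mol between the minima at the two ends of the path, in free energy (low modes after Grimme, 1 atm) at ωB97X-D/def2-SVP//B3LYP-D3(BJ)/def2-SVP in the gas phase. A basis as small as def2-SVP describes oxidised sulfur poorly. For steps of this kind the more reliable ωB97M-V/def2-TZVP puts the barrier about 5 kcal/mol lower than ωB97X-D/def2-SVP does. On the same geometries ωB97M-V/def2-TZVP puts this step's reaction energy about 12 kcal/mol lower than ωB97X-D/def2-SVP does, which would make it about -11 kcal/mol in free energy. In free energy the step is therefore downhill, not uphill.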